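`C[C@@H:7]1[O:5][C:8](=O)[CH2:6][CH:2]=[C:4]1Cc1ccccc1`

C7 carries a methyl group and is bonded to the ring oxygen O5 and to C4. C4 carries a benzyl group and is joined by the ring double bond to C2, and C2 is bonded to the methylene carbon C6. C6 in turn is bonded to C8, the carbonyl carbon of the ester group, and C8 is bonded to O5. The ring has six members. The reaction as drawn is `C[C@@H:7]1[O:5][C:8](=O)[CH2:6][CH:2]=[C:4]1Cc1ccccc1>>C/[CH:7]=[C:4](/Cc1ccccc1)[CH:2]=[CH2:6].O=[C:8]=[O:5]`. The step drawn here, read from left to right, is a retro-hetero-Diels-Alder loss of carbon dioxide from a 3,6-dihydro-2-pyranone to a diene. Two bonds break, C6-C8 and C7-O5. C8 and O5 leave with the carbonyl oxygen as carbon dioxide. O5-C8 rises to a double bond. C2-C4 drops to a single bond, while C4-C7 and C6-C2 each rise to a double bond. Throughout, by bond order is meant the Wiberg bond order in the IAO basis.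

From these structures the forecaster reasoned that the barrier would come from a strong carbon-carbon bond having to break. The release of carbon dioxide should ease that cost, and the methyl and benzyl groups should do the same. The forecaster judged the carbon-oxygen bond to be the weaker and the more polar of the two. It reasoned that C7-O5 would therefore stretch first, and that C6-C8 would lag behind. Allylic and methyl stabilisation at C7 should favour that cleavage, and the benzyl group on C4 should add to it. The transition state should sit roughly midway along the path, with both bonds only partly stretched. The path was expected to run through one transition state in a single stage.

For the energies along the path, barriers are counted from the minimum at the reactant end of the path; unless something else is named they are given in electronic energy, in the gas phase, at B3LYP-D3(BJ)/def2-SVP. Along C6-C8 and C7-O5 the calculation finds that at 2% of the stretch of the path in which the bonds change the electronic energy at B3LYP-D3(BJ)/def2-SVP in the gas phase is 13.3 kcal/mol above the minimum at the reactant end of the path, with C6-C8 at 1.53 Å (bond order 0.94), C7-O5 at 1.60 Å (0.83). Returning to C6-C8 and C7-O5, at 50% of that stretch the energy is 43.3 kcal/mol, with C6-C8 at 1.72 Å (bond order 0.69), C7-O5 at 2.20 Å (0.33). The point at 50% of that stretch is not the path's end: its energy stands 42.0 kcal/mol above the minimum at the product end of the path. The calculation gives a reaction energy of 1.3 kcal/mol in electronic energy between the minima at the two ends of the path at B3LYP-D3(BJ)/def2-SVP in the gas phase.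

Where does the transition state lie? The transition state lies at 57% of the stretch of the path in which the bonds change. The blind forecast that the transition state would be central holds: judged by how far the bond changes have come, the transition state is central.

How high is the barrier? The climb comes out as a 44.1 kcal/mol barrier in electronic energy above the minimum at the reactant end of the path at B3LYP-D3(BJ)/def2-SVP in the gas phase. Beside it stands a 50.9 kcal/mol barrier in electronic energy above the minimum at the reactant end of the path at ωB97M-V/def2-TZVP//B3LYP-D3(BJ)/def2-SVP in the gas phase. The blind forecast of 38.0 kcal/mol for the barrier in electronic energy above the minimum at the reactant end of the path at B3LYP-D3(BJ)/def2-SVP in the gas phase lies 6.1 kcal/mol under the calculated value.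

Do C7-O5 and C6-C8 change in one go, or one after the other? The blind forecast that C7-O5 would change before C6-C8 along the path holds: along the path C6-C8 lags behind C7-O5. C7-O5 is half changed at 42% of the stretch of the path in which the bonds change, and C6-C8 is half changed at 63% of that stretch. At the transition state, C6-C8 is less advanced than C7-O5. As for the shape of the path, the blind forecast that the path would run in one stage holds: the path runs in one stage.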